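At the reactant end of the path, before any bond has started to change, there are two separate molecules, `C#COC` and `CCOBOCC`. The step as drawn is `CO[C:8]#[CH:3].CCO[BH:4]OCC>>CCO[B:4](OCC)/[CH:3]=[CH:8]/OC`. As drawn, from left to right, this step is a hydroboration of an alkyne by a free monomeric borane, boron and hydrogen adding to one side over four centres.

What does the alkyne carry at its reacting atoms? In `CO[C:8]#[CH:3]`, C3 and C8 are joined by a triple bond. C3 bears one hydrogen of its own and nothing else. C8 bears a methoxy group, bonded through its oxygen. The two ends of the alkyne are therefore different: one holds a hydrogen, the other an oxygen. The molecule is methoxyacetylene.

What does the borane carry? In `CCO[BH:4]OCC`, B4 has three neighbours: H4 and the oxygens of two ethoxy groups. It bears no carbon at all. The molecule is diethoxyborane, neutral as drawn, and H4 is the only hydrogen on boron.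

Which bonds have to change? The product is `CCO[B:4](OCC)/[CH:3]=[CH:8]/OC`, and comparing it atom by atom with the two reactants settles this. The C3-B4 bond forms. The C8-H4 bond forms. The B4-H4 bond breaks. That makes two new bonds and one broken bond, and all three lie among the four atoms C3, C8, B4 and H4.

Which carbon takes which atom? Boron ends up on C3, the carbon that bore the hydrogen. H4 ends up on C8, the carbon that bears the methoxy group. The oxygen of that group and the boron therefore stand on neighbouring carbons in the product.

What becomes of the link between the two carbons? C3-C8 is a triple bond in the alkyne and a double bond in the product.

What stays as it was? As drawn, B4 keeps both ethoxy groups, C8 keeps its methoxy group and C3 keeps its own hydrogen. Each carbon of the product's double bond thus bears one hydrogen and one further group: the boron on C3, the methoxy group on C8. The drawn double bond has B4 and the methoxy group on opposite sides, with H4 on the same side as B4.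

Energies are electronic, at B3LYP-D3(BJ)/def2-SVP in the gas phase, counted from the complex of the two partners; how far a bond has come means the share made of its change in Wiberg bond order between the path's two ends. The step has a barrier of 30.4 kcal/mol and a reaction energy of -56.9 kcal/mol. At the saddle point C3-B4 measures 1.73 Å (bond order 0.62), C8-H4 measures 1.81 Å (bond order 0.15) and B4-H4 measures 1.28 Å (bond order 0.72).

33%: so far, on the mean, the three forming and breaking bonds have come at the saddle point; over 92 steps of the class, computed alike, the median is 28%, and the middle eight tenths run from 21% to 34%: this step lies at the upper edge of that span, within a point of its end. Halved at the median of their reaction energies, -48.9 kcal/mol, these steps show a median of 26% at the saddle points of the more downhill half and of 29% in the other half: 3 points apart, the more downhill half the less far along, but step by step the tie is weak (a correlation of +0.27 between reaction energy and progress; under +0.50): in this class the two halves do not part clearly; this step is of the more downhill half. Beside two other classes computed alike, from the most downhill on, each with its median reaction energy and the median of how far the bonds have come at its saddle points: this step's class, 92 steps: -48.9 kcal/mol, 28%; a transfer of two hydrogens from an amine borane to a carbonyl group, 235 steps: -17.5 kcal/mol, 38%; a 1,5-shift of a silyl group between the two oxygens of a silyl enol ether of a 1,3-dicarbonyl compound, 49 steps: +0.7 kcal/mol, 50%. Eight of ten or more of the steps of this step's class keep within 7 points of its median; allow for as much on a next step of the class.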